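`CC[C@@H:8](C(F)(F)F)[C:7](=O)[CH:1]=[N+:4]=[N-:9]`

Start at the reacting atoms, as drawn. C8 carries an ethyl group, a trifluoromethyl group and one hydrogen, and its fourth bond goes to the carbonyl carbon C7. On its other side C7 is bonded to C1, which has one hydrogen and the diazo group: N4 is bonded to C1 and has a formal plus charge, and N9 sits at the end with a formal minus charge.

The whole step: `CC[C@@H:8](C(F)(F)F)[C:7](=O)[CH:1]=[N+:4]=[N-:9]>>CC[C@@H:8](C(F)(F)F)[CH:1]=[C:7]=O.[N:4]#[N:9]`.

The step drawn here, read from left to right, is a Wolff rearrangement.

Left side, one molecule: the diazo ketone `CC[C@H:8]([C:7](=O)[CH:1]=[N+:4]=[N-:9])C(F)(F)F`. Right side, two separate molecules: the ketene `CC[C@H:8]([CH:1]=[C:7]=O)C(F)(F)F` and dinitrogen `[N:4]#[N:9]`. C8 passes from C7 to C1: C8-C7 breaks, and C8-C1 forms as the new bond. C1-N4 breaks too, and N4 and N9 leave as the dinitrogen molecule. C7-C1 rises to a double bond. N4-N9, drawn double on the left, rises to a triple bond. On the right, C7 has one double bond to C1 and one to the oxygen, with no further substituent. Neither product carries a formal charge.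

The comparison is of electronic energies in the gas phase; one set of geometries, optimised at B3LYP-D3(BJ)/def2-SVP, serves both levels; a reaction energy is the difference between the separate, relaxed molecules of the two sides.

At M06-2X/def2-TZVP this step's reaction energy is -33.8 kcal/mol; at ωB97M-V/def2-TZVP it is -35.0 kcal/mol: the reaction energy shifts by -1.2 kcal/mol.

For this class (110 counted steps), the shift has its median at -1.4 kcal/mol; -1.6 kcal/mol to -1.2 kcal/mol holds eight of ten; among those counted, this step lies at the upper end of that span.

With a further step of this class in hand, take 1.4 kcal/mol off its reaction energy at M06-2X/def2-TZVP to estimate the one at ωB97M-V/def2-TZVP; 0.2 kcal/mol is the margin, as far as that span reaches from the median; the margin is on the shift between the two levels alone, not on how accurate either level is.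

Applied to this step, the rule turns -33.8 kcal/mol into -35.2 kcal/mol (less 1.4 kcal/mol); at ωB97M-V/def2-TZVP the calculation gives -35.0 kcal/mol, a gap of 0.2 kcal/mol, inside the margin.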